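How far along its path does the saddle point of `C/[N+:7]([O-:1])=[CH:3]/c1ccc(F)cc1.FC(F)(F)[C:8]#[CH:4]>>C[N:7]1[O:1][CH:4]=[C:8](C(F)(F)F)[C@@H:3]1c1ccc(F)cc1` lie, and does this step go with its class?

Let us begin with the bonds. Two new bonds have to be made: C3-C8, which joins a carbon of one molecule to a carbon of the other, and O1-C4, which joins the oxygen of the first molecule to the remaining alkyne carbon. Nothing is broken outright in the drawing. C3-N7 drops to a single bond, and C8-C4 drops from a triple bond to a double bond. As drawn, from left to right, this step is a 1,3-dipolar cycloaddition of a nitrone to an alkyne.

Now take the two molecules in turn. The nitrone carries its formal charges on neighbouring atoms: N7 is positive, and O1, bonded to it, is negative. N7 also bears a methyl group and is joined to C3 by a double bond. C3 holds one hydrogen and a benzene ring, which has a fluorine atom para to the point of attachment. That aryl group therefore sits directly on a reacting atom.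

The alkyne has two different ends. C4 bears one hydrogen, and C8 bears the trifluoromethyl group.

Next, count the neighbours at each reacting atom. In the nitrone, C3 has three: N7, the hydrogen and the aryl carbon. In the product, C8 is its fourth neighbour, and C3 is drawn as a stereocentre with one definite configuration. O1 starts with N7 alone and gains C4. C4 keeps its hydrogen and its link to C8, and gains O1. C8 keeps the trifluoromethyl group and its link to C4, and gains C3.

The product is one new ring of five atoms, which runs N7, O1, C4, C8, C3 and back to N7. N7 and O1 bear no formal charge there, and the methyl group is still on N7. The double bond of the ring lies between C4 and C8. The trifluoromethyl group and the aryl group now stand on neighbouring ring atoms, C8 and C3.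

At the saddle point, the reacting atoms form a ring of five atoms, with C3-C8 and O1-C4 both forming in the same step.

Energies are electronic, at B3LYP-D3(BJ)/def2-SVP in the gas phase, counted from the complex of the two partners; how far a bond has come means the share made of its change in Wiberg bond order between the path's two ends. The barrier comes to 14.3 kcal/mol, the reaction energy to -43.2 kcal/mol. The saddle point in numbers: C3-C8 2.28 Å (bond order 0.28) and O1-C4 1.98 Å (bond order 0.39). There the two forming bonds have come 31% of their way on the mean; in its class, 223 steps computed alike, the median is 31% and eight of ten lie between 28% and 33%: this step lies inside that span. Of these steps the half with a reaction energy of -43.3 kcal/mol or under has its saddle points at a median of 29%, the other half at 32%: in this class the bonds have come less far at the saddle points of the more downhill steps; this step is of the less downhill half. The 87 classes computed alike, cut in three by their median reaction energies: in the most downhill third (-107.9 kcal/mol to -31.5 kcal/mol) the classes' saddle points lie at a median of 27%, in the middle third at 39%, in the third at the uphill end (-9.5 kcal/mol to +39.7 kcal/mol) at 51%; this step's class, at -43.3 kcal/mol, is of the first third; for related steps textbooks know this direction, the more downhill the earlier the saddle point, as the Hammond postulate. On a next step of this step's class allow for 3 points to either side of the class's median: eight of ten or more of its steps lie within that; less far the more downhill that next step is.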